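In `C=[C:7](/[N:3]=[CH:8]/N(C)C)[O:5]C>>C=[C:7]=[N:3][CH:8](N(C)C)[O:5]C` a methoxy group sits on C7 through O5 and a methylene end is double-bonded to C7, while C8 carries a dimethylamino group and one hydrogen; N3 joins the two carbons, by a single bond to C7 and a double bond to C8. The class of this step gathers steps that start from one molecule, drawn from a public data set and recomputed at one level, in each of which, as here, a carbon-oxygen bond forms, a carbon-oxygen bond breaks, a carbon-nitrogen single bond becomes a double bond and a carbon-nitrogen double bond becomes a single bond. In the steps of one class the same bonds change and the same ones share an atom; the members have at most 9 non-hydrogen atoms.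

The reactant `C=[C:7](/[N:3]=[CH:8]/N(C)C)[O:5]C` is a formamidine with a methoxyvinyl group on its imine nitrogen N3. C7 is an alkene carbon bearing nitrogen and oxygen, and C8 is an amidine carbon bearing two nitrogens. Each side of the arrow is one neutral molecule, and the two are isomers. Of the four bonds that change, C8-O5 forms, C7-O5 breaks, C8-N3 drops to a single bond, and C7-N3 rises to a double bond. At the saddle point, C7, N3, C8 and O5 form a ring of four atoms. The product `C=[C:7]=[N:3][CH:8]([O:5]C)N(C)C` is a ketenimine, and what is new in it stands at three atoms: C8 now bears hydrogen, the methoxy group, the dimethylamino group and N3; C7 bears two double bonds, one to the methylene end and one to N3; and N3 bears that double bond and a single bond to C8.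

One level throughout, B3LYP-D3(BJ)/def2-SVP, geometries and harmonic frequencies included; 298.15 K, an ideal gas at 1 atm; in this class one molecule passes through the saddle point; each barrier is taken from the minimum at the reactant end of the path. The Gibbs free energy of activation is the electronic barrier plus the changes in zero-point energy and thermal enthalpy, plus the entropy term, which is minus the temperature times the change in entropy. This step's barrier goes from 62.3 kcal/mol in electronic energy to 60.3 kcal/mol in free energy: by -2.0 kcal/mol. In the 66 steps counted for this class the median correction is -1.5 kcal/mol, four in five from -2.9 kcal/mol to -0.5 kcal/mol; this step's correction lies inside that range. With only the electronic barrier of a further step in hand: take off 1.5 kcal/mol, keep 1.4 kcal/mol as margin; at least four of five counted steps lay inside. On this step the rule predicts 60.8 kcal/mol, the calculation finds 60.3 kcal/mol, 0.5 kcal/mol away, inside the margin.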